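In `N=[C:1]1[CH2:6][C:3](=O)[CH2:9]1>>O=[C:3]=[CH2:6].N=[C:1]=[CH2:9]`, C6-C1 and C9-C3 break, and C6-C3 and C9-C1 each rise to a double bond. In this step two carbon-carbon bonds break and two carbon-carbon single bonds become double bonds; the steps of its class, steps that start from one molecule, taken from two public data sets and computed anew, all share this pattern of bonds between the same elements. For the class it counts which bonds change and which of them share an atom, nothing else in the molecule; no member has more than 10 non-hydrogen atoms. The reactant `N=[C:1]1[CH2:6][C:3](=O)[CH2:9]1` is a four-membered carbon ring, C1, C6, C3, C9 in that sequence, and it carries two double bonds outside the ring. C1 is the imine carbon, double-bonded to a nitrogen that bears one hydrogen; C3 is the ketone carbon, double-bonded to oxygen. C6 and C9 are methylene groups with two hydrogens each, and each links C1 to C3. Nothing else is attached to the ring. The two bonds that break share no atom: C6-C1 joins one methylene to the imine carbon, C9-C3 the other methylene to the ketone carbon. C6-C3 and C9-C1 are the other two ring bonds, so every bond of the ring takes part. At the saddle point the reacting atoms form a ring of four atoms. The products are the ketene `O=[C:3]=[CH2:6]` and the ketenimine `N=[C:1]=[CH2:9]`: the ring is gone, C3 and C1 each bear two double bonds, and C6 and C9 are terminal methylene ends. Barriers from the minimum at the reactant end of the path, in electronic energy, in the gas phase, on geometries optimised at B3LYP-D3(BJ)/def2-SVP. From B3LYP-D3(BJ)/def2-SVP to ωB97M-V/def2-TZVP this step's barrier goes from 47.1 kcal/mol to 51.6 kcal/mol: by +4.5 kcal/mol. The 67 steps of its class computed alike show +4.6 kcal/mol in the median for that change, eight of ten between +2.3 kcal/mol and +6.7 kcal/mol: this step lies inside that span. For a next step of this class computed alike, add the class's median to its barrier at B3LYP-D3(BJ)/def2-SVP and allow 2.3 kcal/mol either way for the barrier at ωB97M-V/def2-TZVP: of the steps counted, eight of ten or more bear that out. Left as it stands, this step's 47.1 kcal/mol at B3LYP-D3(BJ)/def2-SVP lies 4.5 kcal/mol from its barrier at ωB97M-V/def2-TZVP; the sum with the median, 51.7 kcal/mol, is 0.1 kcal/mol off, within the allowance. This step is one of the 67 steps counted.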